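How high is the barrier for the loss of carbon dioxide from `CC(=O)[C@H]1C=CCC(=O)O1`, and which number does "the barrier" stand for?

The reactant is a six-membered cyclic ester. With its labels it is drawn `CC(=O)[C@H:7]1[CH:1]=[CH:5][CH2:8][C:4](=O)[O:6]1`. C7 carries the acetyl group and the ring oxygen O6, and it is joined to C1, one end of the ring double bond C5-C1. C4 is the ring carbonyl carbon, bonded to O6 and to the methylene carbon C8, and C8 is joined to C5. The products are the diene `[CH2:8]=[CH:5]/[CH:1]=[CH:7]/C(C)=O` and `O=[C:4]=[O:6]`. C8-C4 breaks and C7-O6 breaks. C1-C7 rises to a double bond, C8-C5 rises to a double bond, O6-C4 rises to a double bond, and C5-C1 drops to a single bond. In the transition state of this step, the acetyl carbonyl group is s-cis to the forming C1-C7 double bond.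

From the structures one would expect a concerted retro-cycloaddition, with six electrons moving in a cycle. The forecaster reasoned that both breaking bonds would have to stretch before the new diene brought any gain, and it expected the acetyl group to ease the climb slightly. The forecaster reasoned that carbon dioxide would be released as a very stable molecule and that conjugation of the acetyl group with the diene would add to the gain; it expected a downhill step in electronic energy.

For the numbers that answer this, unless something else is named, an energy here is an electronic energy at ωB97M-V/def2-TZVP on geometries from B3LYP-D3(BJ)/def2-SVP in the gas phase, and a barrier is counted from the reactant at its lowest located minimum. The step faces a 44.8 kcal/mol barrier in electronic energy above the reactant at its lowest located minimum at ωB97M-V/def2-TZVP//B3LYP-D3(BJ)/def2-SVP in the gas phase. The blind forecast of 41.0 kcal/mol for the barrier in electronic energy above the reactant at its lowest located minimum at ωB97M-V/def2-TZVP//B3LYP-D3(BJ)/def2-SVP in the gas phase lies 3.8 kcal/mol under the calculated value. For the whole step the calculation finds a reaction energy in electronic energy between the separate, relaxed molecules of the two sides at ωB97M-V/def2-TZVP//B3LYP-D3(BJ)/def2-SVP in the gas phase that comes to -1.1 kcal/mol. On the energy of the whole step, the blind forecast of -8.0 kcal/mol for the reaction energy in electronic energy between the separate, relaxed molecules of the two sides at ωB97M-V/def2-TZVP//B3LYP-D3(BJ)/def2-SVP in the gas phase lies 6.9 kcal/mol under the calculated value.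

The next question is the starting point of the count. The minimum where the path begins is a zero of its own, and from it the climb comes out as a 44.7 kcal/mol barrier in electronic energy above the minimum at the reactant end of the path at ωB97M-V/def2-TZVP//B3LYP-D3(BJ)/def2-SVP in the gas phase.

Then comes the level of theory, with the geometries kept. Side by side, the barrier in electronic energy above the reactant at its lowest located minimum in the gas phase, always with the saddle point and the minima on both sides as optimised at B3LYP-D3(BJ)/def2-SVP, comes to 37.6 kcal/mol at B3LYP-D3(BJ)/def2-SVP, 35.4 kcal/mol at B3LYP-D3(BJ)/def2-TZVP, 45.1 kcal/mol at M06-2X/6-311+G(d,p), 47.0 kcal/mol at M06-2X/6-31G(d) and 44.8 kcal/mol at ωB97M-V/def2-TZVP. Each of these can also be set against the level of the geometries themselves. For the larger basis of the same functional, going from B3LYP-D3(BJ)/def2-SVP to B3LYP-D3(BJ)/def2-TZVP//B3LYP-D3(BJ)/def2-SVP, in electronic energy in the gas phase, lowers the barrier, counted from the reactant at its lowest located minimum, by 2.2 kcal/mol. The other functional has two entries: going from B3LYP-D3(BJ)/def2-SVP to M06-2X/6-311+G(d,p)//B3LYP-D3(BJ)/def2-SVP, in electronic energy in the gas phase, raises the barrier, counted from the reactant at its lowest located minimum, by 7.5 kcal/mol, and going from B3LYP-D3(BJ)/def2-SVP to M06-2X/6-31G(d)//B3LYP-D3(BJ)/def2-SVP, in electronic energy in the gas phase, raises the barrier, counted from the reactant at its lowest located minimum, by 9.4 kcal/mol.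

The medium comes last, with two continuum treatments for each of two solvents. Going from the gas phase to a conductor-like polarizable continuum model of acetonitrile at B3LYP-D3(BJ)/def2-SVP, in electronic energy, lowers the barrier, counted from the reactant at its lowest located minimum, by 2.1 kcal/mol, and going from the gas phase to the SMD (solvation model based on density) continuum model of acetonitrile at B3LYP-D3(BJ)/def2-SVP, in electronic energy, lowers the barrier, counted from the reactant at its lowest located minimum, by 1.8 kcal/mol. In the other solvent, going from the gas phase to a conductor-like polarizable continuum model of toluene at B3LYP-D3(BJ)/def2-SVP, in electronic energy, moves the barrier, counted from the reactant at its lowest located minimum, by 1.0 kcal/mol, which counts as about the same, and going from the gas phase to the SMD (solvation model based on density) continuum model of toluene at B3LYP-D3(BJ)/def2-SVP, in electronic energy, moves the barrier, counted from the reactant at its lowest located minimum, by 0.6 kcal/mol, which counts as about the same.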